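The reactant is one neutral molecule in which selenium carries three groups: an ethyl group, a benzene ring with a chlorine atom para to selenium, and a doubly bonded oxygen. The reaction as drawn is `Clc1ccc([Se@@:4]([CH2:1][CH3:2])=[O:8])cc1>>[CH2:2]=[CH2:1].Clc1ccc([Se:4][OH:8])cc1`. As drawn, from left to right, this step is a selenoxide syn elimination.

In the labelled reactant, Se4 is drawn as a stereocentre and bears C1, O8 and the aryl ring. C1 is the methylene carbon of the ethyl group, joined to Se4 on one side and to C2 on the other. C2 is the terminal carbon and carries three hydrogens, one of which is named H2. O8 is bonded to Se4 alone and bears no hydrogen. The reacting atoms are Se4, C1, C2, H2 and O8; the chlorine and the ring carbons belong to no bond that changes. C1 and C2 carry hydrogens and no substituent beyond the selenium on C1.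

Two bonds break and one forms. H2 passes from carbon to oxygen: the C2-H2 bond breaks and the H2-O8 bond forms. The C1-Se4 bond breaks in the same step, and this separates the two-carbon unit from selenium. The C2-C1 bond rises to a double bond, and the Se4-O8 bond drops to a single bond.

The right side holds two molecules. One is ethene, with C1 and C2 as its two methylene ends. In the other, Se4 keeps the chlorinated aryl ring and O8, and O8 now bears the former H2 as a hydroxyl group on selenium.

Gas phase, electronic energies, barriers from the reactant at its lowest located minimum; the geometries come from B3LYP-D3(BJ)/def2-SVP. This step's barrier reads 25.8 kcal/mol at M06-2X/def2-TZVP and 26.7 kcal/mol at ωB97M-V/def2-TZVP, a move by +0.9 kcal/mol. That move has a median of +0.9 kcal/mol in its class (35 steps computed alike) and runs from +0.4 kcal/mol to +1.1 kcal/mol in eight of ten: this step lies inside that span. What to allow for on a next step of this class computed alike: 0.5 kcal/mol around the barrier at M06-2X/def2-TZVP with the class's median added, as in eight of ten or more of these steps. For this step the sum is 26.7 kcal/mol and the barrier at ωB97M-V/def2-TZVP 26.7 kcal/mol: 0.0 kcal/mol apart, within the allowance; taken as it is, the barrier at M06-2X/def2-TZVP misses that at ωB97M-V/def2-TZVP by 0.9 kcal/mol; this step is itself among the 35 steps counted.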